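`C=[C:7](C)/[N:2]=[C:3](/C)[NH2:4]`

The bonds to be made and broken run between C7, N2, C3 and N4; read them off the reaction as drawn: `C=[C:7](C)/[N:2]=[C:3](/C)[NH2:4]>>C[C:3]#[N:2].C=[C:7](C)[NH2:4]`. A class here gathers steps in which the same bonds change; in this step a carbon-nitrogen bond forms, two carbon-nitrogen bonds break and a carbon-nitrogen double bond becomes a triple bond; its fellow members are steps that start from one molecule, from a public data set, recomputed here. Membership goes by the changing bonds and by which of them share an atom, not by what else the molecule bears; the largest member has 9 non-hydrogen atoms.

What is the reactant? You have one open-chain molecule, `C=[C:7](C)/[N:2]=[C:3](/C)[NH2:4]`, an amidine. C3 carries a methyl group, is double-bonded to N2 and single-bonded to N4, the amino nitrogen with its two hydrogens. N2 bears no hydrogen and links C3 to C7. And what sits on C7? A methyl group and a methylene end, joined to C7 by a carbon-carbon double bond. Which bond is new? C7-N4 forms, which hands the amino nitrogen from C3 over to C7. C7-N2 breaks and C3-N4 breaks, and you are left with two molecules. At the saddle point the reacting atoms C7, N2, C3 and N4 form a ring of four atoms. What do you get at the far end? One product is acetonitrile, `C[C:3]#[N:2]`, in which C3 bears its methyl group and a triple bond to N2. The other is `C=[C:7](C)[NH2:4]`, in which C7 bears the amino group N4 where you saw N2 in the reactant.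

The geometries come from B3LYP-D3(BJ)/def2-SVP; the barriers, electronic energies in the gas phase, count from the minimum at the reactant end of the path. This step's barrier reads 84.1 kcal/mol at M06-2X/def2-TZVP and 82.6 kcal/mol at ωB97M-V/def2-TZVP, a move by -1.5 kcal/mol. Eight of ten of the 36 steps of its class computed alike show a move between -2.0 kcal/mol and -0.4 kcal/mol, with a median of -1.3 kcal/mol: this step lies inside that span. For a next step computed alike expect the barrier at ωB97M-V/def2-TZVP within 0.9 kcal/mol of its barrier at M06-2X/def2-TZVP plus the class's median: it held in eight of ten or more of these steps. With nothing added this step's barriers at M06-2X/def2-TZVP and at ωB97M-V/def2-TZVP lie 1.5 kcal/mol apart; the class's median added gives a sum of 82.8 kcal/mol, 0.2 kcal/mol away: within the allowance. This step is one of the 36 steps counted.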